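The acetyl member: `CC(=O)/[CH:5]=[N+:4](\C)[CH2-:6].N#CC[CH:1]=[CH2:2]>>CC(=O)[C@H:5]1[N:4](C)[CH2:6][C@H:1](CC#N)[CH2:2]1`

The vinyl member: `C=C/[CH:5]=[N+:4](\C)[CH2-:6].N#CC[CH:1]=[CH2:2]>>C=C[C@@H:5]1[N:4](C)[CH2:6][C@@H:1](CC#N)[CH2:2]1`

One class holds both reactions shown: taken from left to right as drawn, either one is a 1,3-dipolar cycloaddition of an azomethine ylide to an alkene.

One group is all that separates the two drawings: C5 bears an acetyl group in the acetyl member and a vinyl group in the vinyl member. Note to self: each left-hand side is two separate molecules. One is the ylide, a chain of three atoms C5, N4 and C6, with a double bond between C5 and N4, a formal plus charge on N4, a formal minus charge on C6 and a methyl group on N4. The other, common to both members, is the alkene, with its double bond C2-C1 and a cyanomethyl group on C1. Each right-hand side is one uncharged molecule holding a ring of five atoms, running N4, C5, C2, C1, C6 and back to N4. For both members, C5-C2 forms and C6-C1 forms. C2-C1 drops to a single bond. C5-N4 drops to a single bond as drawn. On the left, the changed group stands directly on C5, an end of the chain. On the right, it stands directly on C5 as a ring carbon between N4 and C2, an atom with a new bond. The oxygen of the acetyl group and the far carbon of the vinyl group lie one atom further off.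

Either member's reaction energy is a difference between the separate, relaxed molecules of the two sides: right-hand side less left-hand side; which member has the lower, that is the more negative, reaction energy is said only for differences above 1.0 kcal/mol; the reaction energies compared are electronic ones, for the gas phase; the same structures, those optimised at B3LYP-D3(BJ)/def2-SVP, are used at both levels. At B3LYP-D3(BJ)/def2-SVP the reaction energy of the acetyl member is -54.3 kcal/mol and that of the vinyl member -62.1 kcal/mol; the two differ by 7.8 kcal/mol, with the vinyl member the lower. At ωB97M-V/def2-TZVP the acetyl member shows a reaction energy of -61.1 kcal/mol, the vinyl member one of -71.0 kcal/mol: the vinyl member is lower in reaction energy by 9.9 kcal/mol. The vinyl member's reaction energy less the acetyl member's equals the energy of an exchange on paper, in which the vinyl member's reaction runs forwards and the acetyl member's backwards. The acetyl member's reaction energy shifts by -6.8 kcal/mol between B3LYP-D3(BJ)/def2-SVP and ωB97M-V/def2-TZVP; the vinyl member's shifts by -8.9 kcal/mol; the difference reads -7.8 kcal/mol at B3LYP-D3(BJ)/def2-SVP and -9.9 kcal/mol at ωB97M-V/def2-TZVP and so changes by 2.1 kcal/mol. From 354 reactions of this class 381 pairs were formed and counted: 0.6 kcal/mol is the median size of a difference's change, 6.8 kcal/mol that of a reaction energy's shift; in eight pairs out of ten the change is 1.3 kcal/mol or less; a lower member is named at B3LYP-D3(BJ)/def2-SVP in 298 pairs; at ωB97M-V/def2-TZVP that member stays lower in 265, gives way in 1, and the call is too close in 32; that count includes this pair. For a pair of the class that was not counted, take the difference at ωB97M-V/def2-TZVP to be its value at B3LYP-D3(BJ)/def2-SVP: within 1.3 kcal/mol of that value eight times out of ten; the lower member stays the lower in 265 of 298 pairs that can be ranked; the 0.6 kcal/mol of a difference compares with 6.8 kcal/mol for a reaction energy on its own: at least double; agreement between the two settings is counted; the accuracy of either level is a separate matter. The rule, applied to this pair, misses by 2.1 kcal/mol, outside the 1.3 kcal/mol allowed; the ranking is the same both times: the vinyl member lies lower at B3LYP-D3(BJ)/def2-SVP and at ωB97M-V/def2-TZVP.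

How often such an estimate holds was counted on some computed cases of the class; for further cases it may hold less often.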